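The bonds to watch in `O=[C:8](O)[CH2:7]/[N:5]=[N:9]\[H]>>[N-:9]=[N+:5]=[CH2:7].O=[CH:8]O` are these: C8-H9 forms, N9-H9 breaks, C7-C8 breaks, and C7-N5 rises to a double bond. Read as a synthetic chemist reads a scheme, the hydrogen H9 leaves the end nitrogen N9 and ends up on the carboxyl carbon C8, and C8 parts from the methylene carbon C7, taking its two oxygens with it. What stays behind is the chain C7, N5, N9, drawn with a positive charge on N5 and a negative charge on N9. At the saddle point the reacting atoms H9, N9, N5, C7 and C8 form a ring of five atoms.

The saddle point and the minima on both sides were optimised at B3LYP-D3(BJ)/def2-SVP in the gas phase, and every other level here is a single point on those geometries. Anyone planning around this step has two plain questions. How high is the barrier? And how far does that number differ from level to level?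

To begin with the convention, unless something else is named, an energy here is an electronic energy at B3LYP-D3(BJ)/def2-SVP in the gas phase, and a barrier is counted from the minimum at the reactant end of the path. The optimised structures themselves carry a barrier of 49.4 kcal/mol in electronic energy above the minimum at the reactant end of the path at B3LYP-D3(BJ)/def2-SVP in the gas phase. The first single point comes to a barrier of 49.6 kcal/mol in electronic energy above the minimum at the reactant end of the path at B3LYP/def2-SVP//B3LYP-D3(BJ)/def2-SVP in the gas phase. A second one, on the same structures, gives a barrier of 55.5 kcal/mol in electronic energy above the minimum at the reactant end of the path at M06-2X/def2-TZVP//B3LYP-D3(BJ)/def2-SVP in the gas phase. The third gives a barrier of 55.7 kcal/mol in electronic energy above the minimum at the reactant end of the path at ωB97M-V/def2-TZVP//B3LYP-D3(BJ)/def2-SVP in the gas phase.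

What about the energy between the two ends of the step? The optimised structures carry a 9.9 kcal/mol reaction energy in electronic energy between the minima at the two ends of the path at B3LYP-D3(BJ)/def2-SVP in the gas phase. The first single point gives a 7.7 kcal/mol reaction energy in electronic energy between the minima at the two ends of the path at B3LYP/def2-SVP//B3LYP-D3(BJ)/def2-SVP in the gas phase. The second gives a 12.4 kcal/mol reaction energy in electronic energy between the minima at the two ends of the path at M06-2X/def2-TZVP//B3LYP-D3(BJ)/def2-SVP in the gas phase. The third gives a 14.8 kcal/mol reaction energy in electronic energy between the minima at the two ends of the path at ωB97M-V/def2-TZVP//B3LYP-D3(BJ)/def2-SVP in the gas phase.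

Now back to the barrier, with each single point held against the level of the geometry. Set against B3LYP-D3(BJ)/def2-SVP, B3LYP/def2-SVP//B3LYP-D3(BJ)/def2-SVP moves the barrier, counted from the minimum at the reactant end of the path, by 0.3 kcal/mol, which counts as about the same, both in electronic energy in the gas phase. Next in the same order, set against B3LYP-D3(BJ)/def2-SVP, M06-2X/def2-TZVP//B3LYP-D3(BJ)/def2-SVP raises the barrier, counted from the minimum at the reactant end of the path, by 6.1 kcal/mol, both in electronic energy in the gas phase. And for the third, set against B3LYP-D3(BJ)/def2-SVP, ωB97M-V/def2-TZVP//B3LYP-D3(BJ)/def2-SVP raises the barrier, counted from the minimum at the reactant end of the path, by 6.3 kcal/mol, both in electronic energy in the gas phase.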